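Given `C/[C:3](=[N:6]\O)[NH:9][C:7](N)=O>>[H]/[N:9]=[C:3](\C)[N:6](O)[C:7](N)=O`, with C7-N6 to be made and N9-C7 to be broken, what barrier does this step have, and what is to be allowed on a next step of its kind? The class of this step gathers steps that start from one molecule, drawn from two public data sets and recomputed alike, in each of which, as here, a carbon-nitrogen bond forms, a carbon-nitrogen bond breaks, a carbon-nitrogen single bond becomes a double bond and a carbon-nitrogen double bond becomes a single bond. For the class it counts which bonds change and which of them share an atom, nothing else in the molecule; no member has more than 9 non-hydrogen atoms.

The reactant is built around C3, which bears a methyl group and two nitrogens. N6 is joined to C3 by a double bond and carries a hydroxyl group. N9 is joined to C3 by a single bond, carries one hydrogen and is bonded to C7. C7 is the carbon of a carbamoyl group, with a carbonyl oxygen and an amino group on it. In this step the carbamoyl group passes from N9 to N6: C7-N6 forms and N9-C7 breaks. N9-C3 rises to a double bond and C3-N6 drops to a single bond. At the saddle point the reacting atoms C3, N6, C7 and N9 form a ring of four atoms. The product is an isomer of the reactant, in which N6 now bears the hydroxyl group, C3 and C7 through single bonds, while N9 bears its hydrogen and the double bond to C3.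

Gas phase, electronic energies, barriers from the minimum at the reactant end of the path; the geometries come from B3LYP-D3(BJ)/def2-SVP. 55.3 kcal/mol at M06-2X/def2-TZVP, 53.5 kcal/mol at ωB97M-V/def2-TZVP: this step's barrier moves by -1.8 kcal/mol between the two. Its class, 83 steps computed alike, has a median of -1.7 kcal/mol for that change, with eight of ten from -2.7 kcal/mol to -1.2 kcal/mol: this step lies inside that span. What carries over to a next step computed alike is the barrier at M06-2X/def2-TZVP plus the class's median, with an allowance of 1.0 kcal/mol, as an estimate of the barrier at ωB97M-V/def2-TZVP: eight of ten or more of the counted steps lay inside. Taken as it is, this step's barrier at M06-2X/def2-TZVP misses the one at ωB97M-V/def2-TZVP by 1.8 kcal/mol; the class's median added gives a sum of 53.6 kcal/mol, 0.1 kcal/mol away: within the allowance. This step belongs to the 83 steps counted.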